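Take this step: `C[B:3](C)[C@H:7]1[CH:5]=[CH:8][CH:2]=[C:4]1C1CC1>>C[B:3](C)[C@@:4]1(C2CC2)[CH:7]=[CH:5][CH:8]=[CH:2]1`. At first sight the forecaster pictured a boron group walking around a ring. As drawn, from left to right, this step is a [1,5]-sigmatropic shift of a boryl group around a cyclopentadiene ring.

Read the drawing with me. The reactant holds a five-membered carbon ring. Going around it you meet C7, C5, C8, C2 and C4. The boron atom B3 carries two methyl groups and sits on C7, which also bears a hydrogen. C4, the ring neighbour of C7, bears the cyclopropyl group. B3-C7 breaks and B3-C4 forms, so boron ends up on the carbon that holds the cyclopropyl group. C8-C5 and C4-C2 are drawn double on the left, while C7-C5 and C2-C8 are drawn double on the right.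

What would make such a walk easy? The forecaster reasoned that the empty p orbital on boron could accept electron density from the diene while the departing bond donated into the ring. The forecaster pictured a bridged transition state, with boron partly bonded to both C7 and C4. The forecaster judged such a bridged migration to be intrinsically easy.

And the cyclopropyl group? The forecaster argued that the product should be a little less stable than the reactant, with boron and the cyclopropyl group on one tetrahedral carbon. That placement should also add a mild penalty to the barrier. The two changing bonds should stay close in length, and both should be stretched beyond an ordinary carbon-boron single bond, with the forming one marginally the shorter. The forecaster concluded that the geometry should be essentially central. The forecaster reasoned that the barrier estimate should rest on three things: the easy walk, the mild penalty and the slightly uphill balance.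

Now the calculation, starting with the bond that breaks. The optimised reactant has a B3-C7 distance of 1.61 Å at the reactant end of the path. The saddle point of the path then has a B3-C7 distance of 1.84 Å at the transition state. The forecast of 2.00 Å for B3-C7 is 0.16 Å longer than the calculated value.

What about the bond that forms? The path ends with a B3-C4 distance of 1.63 Å at the product end of the path. Back at the saddle point, the structure has a B3-C4 distance of 1.77 Å at the transition state. The forecast of 1.92 Å for B3-C4 is 0.15 Å longer than the calculated value and counts as a hit.

How far have the bonds come? Before you read any bond order, note that charges are IAO charges and bond orders are Wiberg bond orders in the IAO basis, at B3LYP-D3(BJ)/def2-SVP. The structure shows a bond order of 0.56 for B3-C4 at the transition state and a bond order of 0.47 for B3-C7. B3-C4 has made 63% of its change in bond order, and B3-C7 has made 54% of its change in bond order. On average the two forming and breaking bonds stand at 59% of their change in bond order, with a synchronicity of 0.93 at the transition state. The blind forecast that the transition state would be central holds: the saddle point is central.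

What carries the system across? The saddle point has a single imaginary frequency of 259i cm-1. B3-C4 makes up 38% of the stretching of the two forming and breaking bonds in the imaginary mode, and B3-C7 makes up 62% of the stretching of the two forming and breaking bonds in the imaginary mode.

Now look around the ring. One pair of ring bonds stands at a bond order of 1.34 for C7-C5 at the transition state and a bond order of 1.49 for C2-C8. The other pair stands at a bond order of 1.22 for C4-C2 and a bond order of 1.40 for C8-C5.

The atoms come next. Boron carries a charge of 0.36 e on B3 at the reactant end of the path and then a charge of 0.28 e on B3 at the transition state. The carbon it leaves carries a charge of -0.24 e on C7 at the reactant end of the path and then a charge of -0.18 e on C7 at the transition state. The carbon it reaches carries a charge of 0.01 e on C4 at the reactant end of the path and then a charge of -0.05 e on C4 at the transition state.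

How high is the climb? One convention first: unless something else is named, an energy here is a free energy (harmonic, 1 M) at ωB97M-V/def2-TZVP on geometries from B3LYP-D3(BJ)/def2-SVP in the gas phase, and a barrier is counted from the reactant at its lowest located minimum. The two sides of the step are separated by a reaction energy of 5.2 kcal/mol in free energy (harmonic, 1 M) between the separate, relaxed molecules of the two sides at ωB97M-V/def2-TZVP//B3LYP-D3(BJ)/def2-SVP in the gas phase. The climb itself comes out as a barrier of 9.1 kcal/mol in free energy (harmonic, 1 M) above the reactant at its lowest located minimum at ωB97M-V/def2-TZVP//B3LYP-D3(BJ)/def2-SVP in the gas phase. The blind forecast of 12.0 kcal/mol for the barrier in free energy (harmonic, 1 M) above the reactant at its lowest located minimum at ωB97M-V/def2-TZVP//B3LYP-D3(BJ)/def2-SVP in the gas phase lies 2.9 kcal/mol over the calculated value.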